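`CO[C:1]1=[C:8](O[Si](C)(C)C)[CH2:4][C:7](=O)[O:3][CH2:5]1>>CO[C:1]([C:8](O[Si](C)(C)C)=[CH2:4])=[CH2:5].O=[C:7]=[O:3]`

`CO[C:1]1=[C:8](c2ccccn2)[CH2:4][C:7](=O)[O:3][CH2:5]1>>CO[C:1]([C:8](c1ccccn1)=[CH2:4])=[CH2:5].O=[C:7]=[O:3]`

Each of the two reactions drawn here, read from left to right, is a retro-hetero-Diels-Alder loss of carbon dioxide from a 3,6-dihydro-2-pyranone to a diene.

The single change between the two structures lies on C8: the trimethylsiloxy member carries a trimethylsiloxy group there, bound through its oxygen, and the 2-pyridyl member carries a 2-pyridyl ring, bound through the ring carbon next to the nitrogen. The rest of the drawing is common to both. Each reactant is a six-membered cyclic ester with one carbon-carbon double bond in the ring. The ring runs through C1, C8, C4, C7, O3 and C5. C1 bears a methoxy group and is double-bonded to C8; C4 and C5 are methylene carbons; C7 is the carbonyl carbon of the ester, and O3 is its ring oxygen.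

In both reactions two ring bonds break, C4-C7 and C5-O3, and no new bond joins atoms that were previously unbonded. C4-C8 and C1-C5 each rise to a double bond, C8-C1 drops to a single bond, and O3-C7 rises to a double bond. C8, the atom that holds the varied group, loses no bond to a neighbour; it is bonded to C4, one end of the breaking C4-C7 bond, and to C1. One product is a diene with methylene ends at C4 and C5, the methoxy group on C1 and the varied group on C8. The other product is carbon dioxide, made up of C7, O3 and the carbonyl oxygen.

For either member a barrier is the height above the reactant at its lowest located minimum; all barriers here are electronic energies in the gas phase; gaps of 1.0 kcal/mol or less are left uncalled; both levels use one set of geometries, optimised at B3LYP-D3(BJ)/def2-SVP.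

The trimethylsiloxy member's barrier stands at 38.7 kcal/mol and the 2-pyridyl member's at 48.7 kcal/mol at M06-2X/def2-TZVP, a gap of 10.0 kcal/mol with the trimethylsiloxy member as the lower.

At ωB97M-V/def2-TZVP one finds a barrier of 36.6 kcal/mol for the trimethylsiloxy member and of 47.4 kcal/mol for the 2-pyridyl member; the gap is 10.8 kcal/mol, and the lower barrier is the trimethylsiloxy member's.

From M06-2X/def2-TZVP to ωB97M-V/def2-TZVP the trimethylsiloxy member's barrier moves by -2.1 kcal/mol and the 2-pyridyl member's by -1.3 kcal/mol; the gap, the 2-pyridyl member's barrier less the trimethylsiloxy member's, goes from +10.0 kcal/mol to +10.8 kcal/mol: a move of 0.8 kcal/mol.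

Among 387 counted pairs that 306 reactions of the class form, a gap moves by 0.2 kcal/mol in the median where a barrier moves by 1.5 kcal/mol (sizes alone), and by 0.4 kcal/mol or less in eight pairs of ten; of the 255 pairs whose gap is called at M06-2X/def2-TZVP, the order at ωB97M-V/def2-TZVP is the same in 243, the reverse in none and too close to call in 12; the count takes in this pair too.

Turning to a further pair of the class, take the gap at M06-2X/def2-TZVP as the estimate of the gap at ωB97M-V/def2-TZVP, usually to within 0.4 kcal/mol; against a gap's 0.2 kcal/mol, a barrier's own median move is 1.5 kcal/mol: twice as much or more; what is counted is what the change of level does to a pair's gap, not the error of either level.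

The gap of this pair moves by 0.8 kcal/mol, which lies beyond the 0.4 kcal/mol that covers eight cases of ten; the order of the two holds, with the trimethylsiloxy member the lower at M06-2X/def2-TZVP as at ωB97M-V/def2-TZVP.

How often such an estimate holds was counted on some computed cases of the class; for further cases it may hold less often.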